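In `C[C@@H:6]1[C:1](=O)[CH:4]=[C:9]1[N+](=O)[O-]>>C/[CH:6]=[C:9](\[N+](=O)[O-])[CH:4]=[C:1]=O`, C6 carries a methyl group and one hydrogen and is a stereocentre, C9 carries a nitro group, C1 carries the ketone oxygen, and C4 carries one hydrogen. The reactant is a ketone whose carbonyl carbon stands in a four-membered ring of carbon atoms, and that ring also holds one carbon-carbon double bond. Within the ring, C6 stands between C1 and C9, and C4 stands between the same two atoms, with the drawn double bond running from C4 to C9. C1-C6 breaks, and the ring opens. C9-C6 rises to a double bond, C4-C9 drops to a single bond, and C1-C4 rises to a double bond. In the open-chain product, C1 bears only C4 and the oxygen, as the central carbon of a ketene.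

The numbers of 41 reactions of our own computing, each, as drawn, an electrocyclic ring opening of a cyclobutenone to a vinylketene, stand together on a card (a summary in numbers, counted over reactions of one class) of this reaction's class; all of them start from a 4-methylcyclobutenone with a group at position 3; the card takes, of each reaction, the path that forms the new stereogenic double bond in the (Z) form. At ωB97M-V/def2-TZVP//B3LYP-D3(BJ)/def2-SVP in the gas phase, all energies are electronic; a barrier counts from the minimum at the reactant end of the path. 27.9 kcal/mol is the card's median barrier, and 27.0 kcal/mol to 31.3 kcal/mol holds eight of ten of its barriers. With each member left out in turn, the median of the others misses its barrier by 1.0 kcal/mol on the mean and comes within two kcal/mol for 83% of them. The estimate for this reaction is 27.9 kcal/mol: the median of the members beside it. For this reaction the calculation gives a barrier of 26.0 kcal/mol. Held against the range that eight in ten of the card's barriers fill, this barrier lies under its lower end. By 1.9 kcal/mol the estimate is too high: a miss larger than the card's mean error, 1.0 kcal/mol. At the saddle point, C1-C6 spans 2.08 Å to 2.12 Å over the card's middle eight tenths, is estimated at 2.09 Å and calculated at 2.07 Å.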